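The propanoyl member: `CCC(=O)[CH2:4][c:1]1[n:3][o:6][c:7](=O)[o:8]1>>CCC(=O)[CH2:4][N:3]=[C:1]=[O:8].O=[C:7]=[O:6]`. The ethoxycarbonyl member: `CCOC(=O)[CH2:4][c:1]1[n:3][o:6][c:7](=O)[o:8]1>>CCOC(=O)[CH2:4][N:3]=[C:1]=[O:8].O=[C:7]=[O:6]`. The two reactions shown share their class: either one, taken from left to right as drawn, is a loss of carbon dioxide from a dioxazolone to an isocyanate (the Lossen type).

One change between the two structures: the propanoyl group of the propanoyl member is an ethoxycarbonyl group in the ethoxycarbonyl member. Both groups have a carbonyl carbon as their point of attachment; that carbon carries an ethyl group in the propanoyl member and an ethoxy group in the ethoxycarbonyl member. Now the two ends, the same for both members. Left-hand side: one molecule, a dioxazolone with a five-membered ring. Its ring atoms are C1, N3, O6, C7 and O8, with a carbonyl oxygen on C7 and the methylene carbon C4 bonded to C1. Right-hand side: two molecules. One is the isocyanate, with the atom chain C4, N3, C1, O8. The other is carbon dioxide, made up of C7, O6 and the carbonyl oxygen of the ring. New on the right: C4-N3 forms. Gone from the left: C4-C1 breaks, N3-O6 breaks, C7-O8 breaks, and the ring is gone with them. Also, C1-O8 rises to a double bond, and O6-C7 rises to a double bond. Where the varied group sits: on C4 on each side, bonded to that atom directly. On the left C4 has C1 as its other neighbour, on the right N3, which puts the group right on an atom whose bonds change.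

Structures are not part of the comparison: reactants and products are those of B3LYP-D3(BJ)/def2-SVP, and so are the harmonic frequencies; one definition serves both members: right-hand side less left-hand side, taken between the separate, relaxed molecules of the two sides; only the kind of energy changes; level and medium stay B3LYP-D3(BJ)/def2-SVP and the gas phase; which member has the lower, that is the more negative, reaction energy is said only for differences above 1.0 kcal/mol; in the free energies the temperature is 298.15 K and each molecule is an ideal gas at 1 atm; where one molecule becomes two, vibration is traded for the free motion of a further molecule, and the entropy so gained puts the reaction energy in free energy below the electronic one. Taken in electronic energy, the reaction energy is -41.7 kcal/mol in the propanoyl member's case and -40.8 kcal/mol in the ethoxycarbonyl member's, 0.9 kcal/mol from each other: no lower member is named. The reaction energies in free energy are -55.4 kcal/mol (the propanoyl member) and -54.3 kcal/mol (the ethoxycarbonyl member); the propanoyl member's reaction energy is the lower of the two, by 1.1 kcal/mol. On paper, the ethoxycarbonyl member's reaction forwards and the propanoyl member's backwards add up to an exchange, whose energy is the ethoxycarbonyl member's reaction energy less the propanoyl member's. From electronic energy to free energy, -13.7 kcal/mol is the shift of the propanoyl member's reaction energy and -13.5 kcal/mol that of the ethoxycarbonyl member's: the difference goes from +0.9 kcal/mol to +1.1 kcal/mol, a change of 0.2 kcal/mol. From 190 reactions of this class 269 pairs were formed and counted: a reaction energy shifts by 14.1 kcal/mol in the median, a difference by 0.3 kcal/mol (sizes only); eight in ten differences change by 0.6 kcal/mol at most; ranking is possible in electronic energy for 104 pairs: in free energy the ranking comes out the same in 93, opposite in none, too close to call in 11; this pair was itself counted. Looking ahead to the next pair of this class, the difference in free energy can be put equal to the one in electronic energy, a rule that is off by 0.6 kcal/mol or less eight times out of ten; of the 104 ranked pairs the ranking survives in 93; one reaction energy alone shifts by 14.1 kcal/mol in the median, at least double the 0.3 kcal/mol of a difference; what is measured is the change of the kind of energy, not the error of the harmonic treatment. Held against that rule, this pair's difference changes by 0.2 kcal/mol, within the rule's 0.6 kcal/mol; no ranking can be given in electronic energy; in free energy the propanoyl member is the lower.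

How often such an estimate holds was counted on some computed cases of the class; for further cases it may hold less often.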